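Read as drawn, the step brings two small molecules together. In `CC[CH:3]=[O:2]` the carbonyl carbon C3 carries an ethyl group and a hydrogen and is doubly bonded to the oxygen O2. In `C[CH:9](O)[OH:6]` the carbon C9 carries a methyl group, the hydrogen H9 and two hydroxyl groups, one of them made up of O6 and H6. Two hydrogens have to change partners: H9 passes from C9 to C3, and H6 passes from O6 to O2. The C9-H9 and O6-H6 bonds break, and the H9-C3 and H6-O2 bonds form. C9-O6 rises to a double bond, and C3-O2 drops to a single bond. The products are the carboxylic acid `CC(=O)O` and the alcohol `CCCO`.

At the saddle point the reacting atoms form a ring of six atoms: C3, O2, H6, O6, C9 and H9. This saddle point and the minima on both sides were optimised at B3LYP-D3(BJ)/def2-SVP in the gas phase. The two other levels, M06-2X/def2-TZVP and ωB97M-V/def2-TZVP, are single points on those geometries. What does each of them do to the barrier of this one step? How high is the barrier at each level? And what energy separates the two sides of the reaction?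

For the discussion of these questions, unless something else is named, an energy here is an electronic energy at B3LYP-D3(BJ)/def2-SVP in the gas phase, and a barrier is counted from the separated molecules. Taking the other levels in turn, in electronic energy in the gas phase, the change from B3LYP-D3(BJ)/def2-SVP to M06-2X/def2-TZVP//B3LYP-D3(BJ)/def2-SVP raises the barrier, counted from the separated molecules, by 7.7 kcal/mol. The second shift is a separate result: in electronic energy in the gas phase, the change from B3LYP-D3(BJ)/def2-SVP to ωB97M-V/def2-TZVP//B3LYP-D3(BJ)/def2-SVP raises the barrier, counted from the separated molecules, by 8.7 kcal/mol.

The barriers themselves stand as follows: with the saddle point and the minima on both sides kept as optimised at B3LYP-D3(BJ)/def2-SVP, the barrier in electronic energy above the separated molecules in the gas phase comes to 15.3 kcal/mol at B3LYP-D3(BJ)/def2-SVP, 23.0 kcal/mol at M06-2X/def2-TZVP and 23.9 kcal/mol at ωB97M-V/def2-TZVP.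

Now the two sides of the reaction. The geometry's own level gives a reaction energy of -16.2 kcal/mol in electronic energy between the separate, relaxed molecules of the two sides at B3LYP-D3(BJ)/def2-SVP in the gas phase. Next comes a reaction energy of -15.3 kcal/mol in electronic energy between the separate, relaxed molecules of the two sides at M06-2X/def2-TZVP//B3LYP-D3(BJ)/def2-SVP in the gas phase. The remaining single point gives a reaction energy of -15.6 kcal/mol in electronic energy between the separate, relaxed molecules of the two sides at ωB97M-V/def2-TZVP//B3LYP-D3(BJ)/def2-SVP in the gas phase.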